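Start with the groups on the reacting atoms in `CO[C:6]1=[CH:8][C:5](=O)[C@H:9]1c1ccoc1`. C6 carries a methoxy group; C9 carries a hydrogen and a furan ring, attached through a furan carbon that has no bond to the furan oxygen; C8 carries a hydrogen; and C5 is the carbonyl carbon. C9 is a stereocentre as drawn. The other side is `CO/[C:6]([CH:8]=[C:5]=O)=[CH:9]/c1ccoc1`. As drawn, from left to right, this step is an electrocyclic ring opening of a cyclobutenone to a vinylketene.

The reactant is a cyclobutenone: one four-membered carbon ring holding a ketone and one ring double bond. C5 is joined to C8 and C9, C6 is joined to C8 and C9, and the ring double bond lies between C6 and C8. On the product side, C5-C9 breaks and the four-membered ring is open. No bond appears between atoms that were unconnected in the reactant. C5-C8 rises to a double bond, which gives C5 two double bonds, one to C8 and one to its oxygen: that is the ketene end. C8-C6 drops to a single bond. C6-C9 rises to a double bond, and C9 is no longer a stereocentre. As drawn, the methoxy group on C6 and the furan ring on C9 stand on opposite sides of that double bond.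

Electronic energies in the gas phase are used throughout; one set of geometries, optimised at B3LYP-D3(BJ)/def2-SVP, serves both levels; each reaction energy is taken between the minima at the two ends of the path. The reaction energy of this step is 3.3 kcal/mol at B3LYP-D3(BJ)/def2-SVP, 1.4 kcal/mol at B3LYP-D3(BJ)/def2-TZVP; the shift is -1.9 kcal/mol. Among the 127 steps counted for this class, the median shift is -1.7 kcal/mol and eight of ten fall between -2.2 kcal/mol and -1.0 kcal/mol; this step, one of those counted, lies inside that span. As to a further step of the class, the class's rule gives that step's reaction energy at B3LYP-D3(BJ)/def2-TZVP as the one at B3LYP-D3(BJ)/def2-SVP less 1.7 kcal/mol; 0.7 kcal/mol is the margin, as far as that span reaches from the median; that margin is on the change of level alone. Applied to this step, the rule turns 3.3 kcal/mol into 1.6 kcal/mol (less 1.7 kcal/mol); at B3LYP-D3(BJ)/def2-TZVP the calculation gives 1.4 kcal/mol; the two values lie 0.2 kcal/mol apart, inside the margin; taken over unchanged, the value at B3LYP-D3(BJ)/def2-SVP would lie 1.9 kcal/mol from the one at B3LYP-D3(BJ)/def2-TZVP.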